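What the forecaster could see was the structures, the bonds that change, the level and the medium, and what it could not see was any number from the calculation. The step is `Br[C+]([CH:9]=[CH2:2])[CH:6]=[CH2:8]>>BrC1=[CH:6][CH2:8][CH2:2][CH+:9]1`. In the open cation the central carbon carries the bromine and the formal positive charge, and a vinyl arm runs off it on each side, C9 to C2 on one and C6 to C8 on the other. The product as drawn is a five-membered ring. There the bromine-bearing carbon sits between C6 and C9, with a double bond to C6 and the formal positive charge on C9. C2-C8 forms. C2-C9 drops to a single bond, and C6-C8 drops to a single bond.

The forecaster reasoned that the bromine lone pair would spread into the cationic carbon and settle the open form. That should push the barrier somewhat above the one a bare open cation would show. The forecaster mistakenly thought the bromine would go on donating in the ring, but there it sits on the middle carbon of an allyl cation, where its lone pair cannot take up the positive charge. Closing the open cation into a ring with a new sigma bond should run downhill. The forecaster concluded that the transition state would be early. The two end carbons should have only begun to overlap there, and the forecaster expected a long forming bond between them. The forecaster guessed one figure for the barrier and one for the C2-C8 distance.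

Now to the calculation. For the energies, barriers are counted from the reactant at its lowest located minimum; unless something else is named they are given in electronic energy with zero-point energy, in the gas phase, at ωB97M-V/def2-TZVP//B3LYP-D3(BJ)/def2-SVP. What does the closure cost? The calculation gives a barrier of 10.2 kcal/mol in electronic energy with zero-point energy above the reactant at its lowest located minimum at ωB97M-V/def2-TZVP//B3LYP-D3(BJ)/def2-SVP in the gas phase. The blind forecast of 16.0 kcal/mol for the barrier in electronic energy with zero-point energy above the reactant at its lowest located minimum at ωB97M-V/def2-TZVP//B3LYP-D3(BJ)/def2-SVP in the gas phase lies 5.8 kcal/mol over the calculated value. For the step as a whole there is a reaction energy in electronic energy with zero-point energy between the separate, relaxed molecules of the two sides at ωB97M-V/def2-TZVP//B3LYP-D3(BJ)/def2-SVP in the gas phase that comes to -16.5 kcal/mol. The path has a single stage.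

Next comes the geometry of the new bond. The optimised structure has a C2-C8 distance of 2.18 Å at the transition state. The forecast of 2.15 Å for C2-C8 is 0.03 Å shorter than the calculated value and counts as a hit. The finished ring shows a C2-C8 distance of 1.53 Å at the product end of the path.

Bond orders and charges come next, and by bond order is meant the Wiberg bond order in the IAO basis, by charge the IAO charge, at B3LYP-D3(BJ)/def2-SVP. The two carbons that join start out alike. C2 carries -0.13 e on C2 at the reactant end of the path, then -0.16 e on C2 at the transition state. C8 carries -0.13 e on C8 at the reactant end of the path, then -0.16 e on C8 at the transition state.

How far have the changing bonds come at the transition state? The new bond stands at a bond order of 0.40 for C2-C8, beside a bond order of 1.45 for C2-C9 and a bond order of 1.45 for C6-C8. C2-C8 has made 36% of its change in bond order. The blind forecast that the transition state would be early holds: this is an early transition state.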